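`C[N+:8]([C-:6](c1cccc([N+](=O)[O-])c1)[CH:9]=[CH2:1])=[CH2:2]`

I start with the drawing. C6 carries a phenyl ring with a nitro group on it, and it carries the formal negative charge. C6 also holds a vinyl group, C9 and then the terminal C1. Next to C6 stands N8, with the formal positive charge. N8 bears a methyl group and the methylene end C2.

The step as drawn: `C[N+:8]([C-:6](c1cccc([N+](=O)[O-])c1)[CH:9]=[CH2:1])=[CH2:2]>>C[N:8]1[C:6](c2cccc([N+](=O)[O-])c2)=[CH:9][CH2:1][CH2:2]1`

The step drawn here, read from left to right, is a 1,5-electrocyclisation of a C-vinyl azomethine ylide.

Now I read the bonds. C2-C1 forms. N8-C2 drops to a single bond. C9-C1 drops to a single bond. C6-C9 rises to a double bond. The product ring holds five atoms: N8, C6, C9, C1 and C2.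

The geometries come from B3LYP-D3(BJ)/def2-SVP. The saddle point and the minima on both sides were optimised there, and every other level is a single point on those geometries. So I have three questions. How high is the barrier at the geometry's own level? What does each other level give? How far does each of them lie from the first?

I need the convention now: what follows is electronic energy at B3LYP-D3(BJ)/def2-SVP in the gas phase wherever nothing else is named, with each barrier counted from the reactant at its lowest located minimum.

I begin at home, where the reactant faces an 11.5 kcal/mol barrier in electronic energy above the reactant at its lowest located minimum at B3LYP-D3(BJ)/def2-SVP in the gas phase. I go on one functional after another, one basis set after another. The first single point puts before the ring closure an 11.3 kcal/mol barrier in electronic energy above the reactant at its lowest located minimum at B3LYP/def2-SVP//B3LYP-D3(BJ)/def2-SVP in the gas phase. I keep that functional and change the basis set, and I note an 11.3 kcal/mol barrier in electronic energy above the reactant at its lowest located minimum at B3LYP/6-31G(d)//B3LYP-D3(BJ)/def2-SVP in the gas phase. I turn to the next functional and write down a 10.5 kcal/mol barrier in electronic energy above the reactant at its lowest located minimum at ωB97X-D/def2-SVP//B3LYP-D3(BJ)/def2-SVP in the gas phase. The step then shows a 9.9 kcal/mol barrier in electronic energy above the reactant at its lowest located minimum at ωB97M-V/def2-TZVP//B3LYP-D3(BJ)/def2-SVP in the gas phase. The last level in my list has a 12.0 kcal/mol barrier in electronic energy above the reactant at its lowest located minimum at M06-2X/def2-TZVP//B3LYP-D3(BJ)/def2-SVP in the gas phase.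

What about the two ends of the step? I take the levels in the same order. At home the ring closure has a reaction energy of -37.5 kcal/mol in electronic energy between the separate, relaxed molecules of the two sides at B3LYP-D3(BJ)/def2-SVP in the gas phase. The next entry on my page is a reaction energy of -38.3 kcal/mol in electronic energy between the separate, relaxed molecules of the two sides at B3LYP/def2-SVP//B3LYP-D3(BJ)/def2-SVP in the gas phase. Then I write a reaction energy of -40.2 kcal/mol in electronic energy between the separate, relaxed molecules of the two sides at B3LYP/6-31G(d)//B3LYP-D3(BJ)/def2-SVP in the gas phase. The following line holds a reaction energy of -46.3 kcal/mol in electronic energy between the separate, relaxed molecules of the two sides at ωB97X-D/def2-SVP//B3LYP-D3(BJ)/def2-SVP in the gas phase. After it I have a reaction energy of -45.6 kcal/mol in electronic energy between the separate, relaxed molecules of the two sides at ωB97M-V/def2-TZVP//B3LYP-D3(BJ)/def2-SVP in the gas phase. I close the list with a reaction energy of -41.2 kcal/mol in electronic energy between the separate, relaxed molecules of the two sides at M06-2X/def2-TZVP//B3LYP-D3(BJ)/def2-SVP in the gas phase.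

That leaves the third question, and I take the saddle point level by level once more. I begin with the basis set I already know: going from B3LYP-D3(BJ)/def2-SVP to B3LYP/def2-SVP//B3LYP-D3(BJ)/def2-SVP, in electronic energy in the gas phase, moves the barrier, counted from the reactant at its lowest located minimum, by 0.2 kcal/mol, which counts as about the same. Now the other basis set: going from B3LYP-D3(BJ)/def2-SVP to B3LYP/6-31G(d)//B3LYP-D3(BJ)/def2-SVP, in electronic energy in the gas phase, moves the barrier, counted from the reactant at its lowest located minimum, by 0.2 kcal/mol, which counts as about the same (this shift includes the effect of dropping the dispersion correction). On to the next functional: going from B3LYP-D3(BJ)/def2-SVP to ωB97X-D/def2-SVP//B3LYP-D3(BJ)/def2-SVP, in electronic energy in the gas phase, moves the barrier, counted from the reactant at its lowest located minimum, by 1.0 kcal/mol, which counts as about the same. One further level: going from B3LYP-D3(BJ)/def2-SVP to ωB97M-V/def2-TZVP//B3LYP-D3(BJ)/def2-SVP, in electronic energy in the gas phase, lowers the barrier, counted from the reactant at its lowest located minimum, by 1.6 kcal/mol. I finish the list here: going from B3LYP-D3(BJ)/def2-SVP to M06-2X/def2-TZVP//B3LYP-D3(BJ)/def2-SVP, in electronic energy in the gas phase, moves the barrier, counted from the reactant at its lowest located minimum, by 0.5 kcal/mol, which counts as about the same.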